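`FC(F)(F)[CH:9]=[CH2:7].Fc1ccc([C:5](=[O:10])[O:6][OH:8])cc1>>FC(F)(F)[C@H:9]1[CH2:7][O:8]1.Fc1ccc([C:5]([OH:10])=[O:6])cc1`

`NC(=O)[CH:9]=[CH2:7].Fc1ccc([C:5](=[O:10])[O:6][OH:8])cc1>>NC(=O)[C@H:9]1[CH2:7][O:8]1.Fc1ccc([C:5]([OH:10])=[O:6])cc1`

Each of the two reactions drawn here, read from left to right, is an epoxidation of an alkene by a peracid (the Prilezhaev reaction).

Both reactions share one oxidant and one set of bond changes. The oxidant, `Fc1ccc([C:5](=[O:10])[O:6][OH:8])cc1`, is a peracid: a benzene ring carries a fluorine atom para to the carbonyl carbon C5, and C5 bears the doubly bonded O10 and the single-bonded O6, which in turn bears O8 and its hydrogen H8. Each alkene has a terminal methylene carbon, C7, doubly bonded to C9. Oxygen O8 is the atom handed to the alkene: C7-O8 and C9-O8 form, and C7-C9 drops to a single bond. On the peracid side, O8-O6 breaks and O8-H8 breaks, while H8-O10 forms; O6-C5 rises to a double bond and C5-O10 drops to a single bond. The fluorinated ring takes part in none of these changes.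

The one group that differs is the group on C9. The trifluoromethyl member has a trifluoromethyl group there, `FC(F)(F)[CH:9]=[CH2:7]`; the carbamoyl member has a carbamoyl group, bound through its carbonyl carbon, `NC(=O)[CH:9]=[CH2:7]`. This group therefore stands directly on an atom that gains a bond to O8, and next to C7, the other such alkene carbon. The products are an epoxide, `FC(F)(F)[C@H]1CO1` for the trifluoromethyl member and `NC(=O)[C@H]1CO1` for the carbamoyl member, and in both cases the carboxylic acid `O=C(O)c1ccc(F)cc1`. Each epoxide is a three-membered ring of two carbon atoms and one oxygen atom.

A gap is called only where it is larger than 1.0 kcal/mol; for either member a barrier is the height above the separated molecules; the geometries come from the gas phase for both media; the kind of energy and the level stay the same throughout: electronic energy, at B3LYP-D3(BJ)/def2-SVP.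

The trifluoromethyl member comes to a barrier of 17.8 kcal/mol in the gas phase, the carbamoyl member to one of 13.1 kcal/mol, a gap of 4.7 kcal/mol with the carbamoyl member as the lower.

For the trifluoromethyl member the barrier in a conductor-like polarizable continuum model of acetonitrile is 15.9 kcal/mol, for the carbamoyl member it is 14.6 kcal/mol, a gap of 1.3 kcal/mol with the carbamoyl member as the lower.

From the gas phase to the conductor-like model of acetonitrile the trifluoromethyl member's barrier moves by -1.9 kcal/mol and the carbamoyl member's by +1.5 kcal/mol; the gap between the two, counted as the carbamoyl member's barrier less the trifluoromethyl member's, changes from -4.7 kcal/mol to -1.3 kcal/mol, by 3.4 kcal/mol.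

Over 539 counted pairs, made of 397 reactions of this class, a single barrier moves by a median of 1.7 kcal/mol, the gap of a pair by a median of 0.5 kcal/mol, signs left aside; eight of ten gaps stay within 1.3 kcal/mol; of the 380 pairs whose gap is called in the gas phase, the order in the conductor-like model of acetonitrile is the same in 320, the reverse in 3 and too close to call in 57; this pair is one of those counted.

For a further pair of this class, take the gap in the gas phase as the estimate of the gap in the conductor-like model of acetonitrile, usually to within 1.3 kcal/mol; a barrier by itself moves by 1.7 kcal/mol in the median, at least twice as far as a gap (0.5 kcal/mol); these numbers leave aside how near the continuum model comes to the truth.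

The gap of this pair moves by 3.4 kcal/mol, which lies beyond the 1.3 kcal/mol that covers eight cases of ten; the pair's order holds: the carbamoyl member has the lower barrier in the gas phase and in the conductor-like model of acetonitrile.

How often such an estimate holds was counted on some computed cases of the class; for further cases it may hold less often.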